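Student: When `[H][H]` meets `C=C(C)[N+](=C)[NH-]`, which bonds change along the way, where does the transition state lie, and do the bonds change one after the other?

Let us begin at the reactant end, with every bond still as drawn. The labelled reaction is `C=[C:2](C)[N+:7]([NH-:9])=[CH2:1].[H][H]>>C=[CH:2]C.[NH2:9][N:7]=[CH2:1]`. In `C=[C:2](C)[N+:7]([NH-:9])=[CH2:1]` the nitrogen N7 carries a formal positive charge and holds three neighbours. These are the methylene carbon C1 through a double bond, the nitrogen N9 with its formal negative charge, and C2, the inner carbon of an isopropenyl group. The other partner, `[H][H]`, is simply Ha joined to Hb.

Now compare with the products, `C=[CH:2]C` and `[NH2:9][N:7]=[CH2:1]`. Hb ends up on N9, so N9-Hb forms. Ha ends up on C2, so C2-Ha forms. The two hydrogen atoms part, so Ha-Hb breaks. The isopropenyl group leaves its nitrogen, so C2-N7 breaks. Two bonds form and two bonds break, all in the same step.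

That leaves open what the drawings cannot tell. How high is the top of the path, and where in the course of the bond changes does it come? Does the carbon-nitrogen bond go along with the hydrogen transfers, or at another time?

Two conventions are needed for walking along the path. For the energies, the level is B3LYP-D3(BJ)/def2-SVP in the gas phase and the energies are given in electronic energy, unless something else is named; a barrier is counted from the complex of the two partners. For the bonds, by bond order is meant the Wiberg bond order in the IAO basis, by charge the IAO charge.

We walk from the reactant end toward the top and look at the four atoms around the hydrogen molecule: how long Ha-Hb is there, how close Hb has come to N9 and Ha to C2, and what C2-N7 is doing meanwhile. In the calculation, 29% into the stretch of the path in which the bonds change, the electronic energy at B3LYP-D3(BJ)/def2-SVP in the gas phase stands at 41.3 kcal/mol above the complex of the two partners; N9-Hb is 1.24 Å long (bond order 0.49), C2-Ha is 1.58 Å long (0.37), Ha-Hb is 1.06 Å long (0.37), C2-N7 is 1.56 Å long (0.81). As for where the summit lies, the transition state comes at 29% of the stretch of the path in which the bonds change. The climb to it comes out as a 41.3 kcal/mol barrier in electronic energy above the complex of the two partners at B3LYP-D3(BJ)/def2-SVP in the gas phase. A single-point energy on the same geometries yields a 46.1 kcal/mol barrier in electronic energy above the complex of the two partners at ωB97M-V/def2-TZVP//B3LYP-D3(BJ)/def2-SVP in the gas phase.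

Next, your question on the sequence. The bond to ask about is C2-N7, the one that ties the isopropenyl group to the rest of the molecule. Set against the hydrogen molecule's own bond, along the path C2-N7 lags behind Ha-Hb. Set against the new bond at nitrogen, along the path C2-N7 lags behind N9-Hb. Set against the new bond at carbon, along the path C2-N7 lags behind C2-Ha.

What remains is to go on past the summit toward the product end. Look there again at the same four bonds, and above all at the distance between C2 and N7, the place where propene and the hydrazone part. On that side of the path, 73% into the stretch of the path in which the bonds change, the electronic energy at B3LYP-D3(BJ)/def2-SVP in the gas phase stands at 9.4 kcal/mol above the complex of the two partners; N9-Hb is 1.03 Å long (bond order 0.87), C2-Ha is 1.12 Å long (0.91), Ha-Hb is 1.77 Å long (0.01), C2-N7 is 1.83 Å long (0.36).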